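`CC[N+:3](=[CH2:1])[O-:8].FC(F)C[C:7]#[CH:9]>>CC[N:3]1[CH2:1][CH:9]=[C:7](CC(F)F)[O:8]1`

`CC[N+:3](=[CH2:1])[O-:8].FC[C:7]#[CH:9]>>CC[N:3]1[CH2:1][CH:9]=[C:7](CF)[O:8]1`

The two reactions drawn here belong to one class: read from left to right, each is a 1,3-dipolar cycloaddition of a nitrone to an alkyne.

One change separates the two structures: on the methylene carbon attached to C7 of the alkyne, the difluoromethyl member carries a difluoromethyl group where the fluoro member carries a lone fluorine atom. Worth noting where that group stands: one atom away from the reacting atoms. C7 is bonded to the methylene, the methylene is bonded to the group, and the group itself touches none of the bonds that change. Everything else is shared. The nitrone is the same in both: an ethyl group on N3, which carries the formal positive charge, a methylene end C1 double-bonded to N3, and O8 with the formal negative charge on a single bond to N3. The alkyne is terminal, with C9 carrying the hydrogen and C7 the side chain. Two bonds form, C1-C9 and O8-C7, and no bond is drawn as breaking. C1-N3 drops to a single bond, and the triple bond C9-C7 drops to a double bond. Each product is a neutral five-membered ring of N3, C1, C9, C7 and O8, with the ethyl group still on N3 and the side chain on C7.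

The barriers are given in electronic energy, in the gas phase; the two barriers have the same kind of zero: the separated molecules; two barriers that lie 1.0 kcal/mol or less apart count as too close to call; both levels use one set of geometries, optimised at B3LYP-D3(BJ)/def2-SVP. The difluoromethyl member comes to a barrier of 6.2 kcal/mol at B3LYP-D3(BJ)/def2-SVP, the fluoro member to one of 5.3 kcal/mol, a gap of 0.9 kcal/mol: too close to call. At ωB97M-V/def2-TZVP the calculation gives 11.1 kcal/mol for the difluoromethyl member and 10.0 kcal/mol for the fluoro member; the gap is 1.1 kcal/mol, and the lower barrier is the fluoro member's. Between B3LYP-D3(BJ)/def2-SVP and ωB97M-V/def2-TZVP the two barriers move by +4.9 kcal/mol (the difluoromethyl member) and +4.7 kcal/mol (the fluoro member); taken as the fluoro member's barrier less the difluoromethyl member's, the gap is -0.9 kcal/mol at B3LYP-D3(BJ)/def2-SVP and -1.1 kcal/mol at ωB97M-V/def2-TZVP, a move of 0.2 kcal/mol. Over 430 counted pairs, made of 410 reactions of this class, 4.8 kcal/mol is the median size of a barrier's move and 0.5 kcal/mol that of a gap's; eight of ten gaps move by 0.9 kcal/mol or less; where the gap is called at B3LYP-D3(BJ)/def2-SVP, in 282 pairs, the order holds at ωB97M-V/def2-TZVP in 232, turns in 1 and is too close to call in 49; this pair is one of those counted. Should a further pair of this class come up, the gap at ωB97M-V/def2-TZVP is estimated as the gap at B3LYP-D3(BJ)/def2-SVP, plus or minus 0.9 kcal/mol in eight cases of ten; the barriers themselves move at least twice as far: 4.8 kcal/mol in the median against 0.5 kcal/mol; these numbers are on the change of level alone, not on how true either level is. The gap of this pair moves by 0.2 kcal/mol, which lies within the 0.9 kcal/mol that covers eight cases of ten; too close to call at B3LYP-D3(BJ)/def2-SVP, the pair's order is called at ωB97M-V/def2-TZVP: the fluoro member has the lower barrier.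

How often such an estimate holds was counted on some computed cases of the class; for further cases it may hold less often.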